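In the reaction `O=[N+]([O-])/[CH:5]=[CH:3]\[O:4][CH2:8][C:6]#[CH:2]>>O=[N+]([O-])[C@@H:5]([CH:2]=[C:6]=[CH2:8])[CH:3]=[O:4]`, the nitro group sits on C5, and the ether oxygen O4 sits on C3, the partner of C5 across the double bond. O4 is tied through the methylene carbon C8 to the triple bond, whose inner carbon is C6 and whose terminal carbon C2 bears a hydrogen. C5-C2 forms and O4-C8 breaks. C3-O4 rises to a double bond and C5-C3 drops to a single bond. The drawn product has an aldehyde at C3 and an allene across C2, C6 and C8, and C5 keeps its nitro group. The atoms C5, C3, O4, C8, C6 and C2 form a ring of six atoms at the transition state. As drawn, from left to right, this step is a propargyl Claisen-type [3,3]-sigmatropic rearrangement to an allene.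

From the structures, the nitro group should pull electron density out of the vinyl ether double bond. The forecaster reasoned that conjugation between the ether oxygen and the nitro group would stabilize the reactant. C5 should then be a poorer nucleophile toward C2. The bare alkyne end would offer no compensating activation. The forecaster concluded that the barrier should stand above that of an unsubstituted propargyl vinyl ether. For the overall energy, a carbonyl in place of an enol ether should supply the driving force. The forecaster argued that the nitro group would lose its conjugation with a double bond. The aldehyde would be conjugated with nothing, and that should trim the gain from the carbonyl. The forecaster concluded that the reaction should be clearly downhill with part of the usual gain surrendered.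

One convention serves for the energies below: unless something else is named, an energy here is an electronic energy at ωB97M-V/def2-TZVP on geometries from B3LYP-D3(BJ)/def2-SVP in the gas phase, and a barrier is counted from the reactant at its lowest located minimum. The calculation places the saddle point at a barrier of 29.5 kcal/mol in electronic energy above the reactant at its lowest located minimum at ωB97M-V/def2-TZVP//B3LYP-D3(BJ)/def2-SVP in the gas phase. On the height of this climb, the blind forecast of 31.0 kcal/mol for the barrier in electronic energy above the reactant at its lowest located minimum at ωB97M-V/def2-TZVP//B3LYP-D3(BJ)/def2-SVP in the gas phase was 1.5 kcal/mol too high, which counts as a hit.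

Zero-point energy comes in next, with a barrier of 27.6 kcal/mol in electronic energy with zero-point energy above the reactant at its lowest located minimum at ωB97M-V/def2-TZVP//B3LYP-D3(BJ)/def2-SVP in the gas phase. The enthalpy stands at a barrier of 27.3 kcal/mol in enthalpy above the reactant at its lowest located minimum at ωB97M-V/def2-TZVP//B3LYP-D3(BJ)/def2-SVP in the gas phase. The harmonic treatment of free energy yields a barrier of 28.4 kcal/mol in free energy (harmonic, 1 atm) above the reactant at its lowest located minimum at ωB97M-V/def2-TZVP//B3LYP-D3(BJ)/def2-SVP in the gas phase. Low modes after Grimme yield a barrier of 28.1 kcal/mol in free energy (low modes after Grimme, 1 atm) above the reactant at its lowest located minimum at ωB97M-V/def2-TZVP//B3LYP-D3(BJ)/def2-SVP in the gas phase. The standard state of a free energy for a dissolved species is the reference concentration at which every species is counted. On that scale, the harmonic treatment has a barrier of 28.4 kcal/mol in free energy (harmonic, 1 M) above the reactant at its lowest located minimum at ωB97M-V/def2-TZVP//B3LYP-D3(BJ)/def2-SVP in the gas phase. The Grimme treatment on that scale has a barrier of 28.1 kcal/mol in free energy (low modes after Grimme, 1 M) above the reactant at its lowest located minimum at ωB97M-V/def2-TZVP//B3LYP-D3(BJ)/def2-SVP in the gas phase.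

The path ends at a reaction energy of -22.3 kcal/mol in electronic energy between the minima at the two ends of the path at ωB97M-V/def2-TZVP//B3LYP-D3(BJ)/def2-SVP in the gas phase. The geometry level shows a reaction energy of -21.4 kcal/mol in electronic energy between the minima at the two ends of the path at B3LYP-D3(BJ)/def2-SVP in the gas phase. The two sides stand at a reaction energy of -23.4 kcal/mol in electronic energy between the separate, relaxed molecules of the two sides at ωB97M-V/def2-TZVP//B3LYP-D3(BJ)/def2-SVP in the gas phase. The blind forecast of -13.0 kcal/mol for the reaction energy in electronic energy between the separate, relaxed molecules of the two sides at ωB97M-V/def2-TZVP//B3LYP-D3(BJ)/def2-SVP in the gas phase was 10.4 kcal/mol too high.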